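`C[CH:3]1[NH:1][C:9](=O)[CH:8]1N`

The bonds to be made and broken run between the labelled atoms C3, N1, C8 and C9 of this reaction: `C[CH:3]1[NH:1][C:9](=O)[CH:8]1N>>C/[CH:3]=[CH:8]/N.O=[C:9]=[NH:1]`. What changes in this step is this: a carbon-carbon bond breaks, a carbon-nitrogen bond breaks, a carbon-carbon single bond becomes a double bond and a carbon-nitrogen single bond becomes a double bond; the class of this step holds steps that start from one molecule, taken from two public data sets and computed anew, that share one pattern of such changes with it. The sorting looks at the changing bonds and at which of them share an atom, at nothing beyond in the molecule; the members hold up to 9 non-hydrogen atoms.

What is the starting molecule? It is a four-membered lactam, a ring of three carbons and one nitrogen, linked in the order C3, N1, C9, C8 and back to C3. C3 carries a methyl group and one hydrogen. N1 carries one hydrogen. C9 is the carbonyl carbon of the lactam. C8 carries an amino group and one hydrogen.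

Which ring bonds take part? All four do. C8-C9 breaks and C3-N1 breaks, and these two bonds share no atom. C8-C3 rises to a double bond, and N1-C9 rises to a double bond. Each of the four ring atoms thus loses one bond and gains double-bond character in another. At the saddle point the reacting atoms form a ring of four atoms.

What comes out of the ring? Two molecules do. One is an alkene with its new double bond between C3 and C8, the methyl group on C3 and the amino group on C8. The other is isocyanic acid, where C9 now stands between N1 and the oxygen, double-bonded to both.

Measured from the minimum at the reactant end of the path, the two barriers share one level, B3LYP-D3(BJ)/def2-SVP, which also gave geometries and harmonic frequencies; the gas counts as ideal, 1 atm, 298.15 K; in this class one molecule passes through the saddle point. Three terms lead from the electronic barrier to the free energy of activation: zero-point energy, thermal enthalpy, and minus the temperature times the entropy, each as a change. This step's barrier is 48.6 kcal/mol in electronic energy and 45.5 kcal/mol in free energy: a correction of -3.1 kcal/mol. One molecule keeps its translation and nearly all its rotation: the entropy term alone comes to -0.6 kcal/mol. 77 steps counted for the class: a median correction of -3.5 kcal/mol, four in five between -4.7 kcal/mol and -2.2 kcal/mol; this step's correction lies inside that range. With only the electronic barrier of a further step in hand: take off 3.5 kcal/mol, keep 1.3 kcal/mol as margin; at least four of five counted steps lay inside. What the median correction gives here, 45.1 kcal/mol, misses the computed 45.5 kcal/mol by 0.4 kcal/mol: inside the margin.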